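In `N#Cc1ccc([C:5]#[N+:3][S-:8])cc1.C[C:1]#[C:7]Br>>C[c:1]1[c:5](-c2ccc(C#N)cc2)[n:3][s:8][c:7]1Br` two bonds have to be made, C5-C1 and S8-C7, and the two drawn triple bonds, C5-N3 and C1-C7, have to give up bond order. The step drawn here, read from left to right, is a 1,3-dipolar cycloaddition of a nitrile sulfide to an alkyne. Neither of the two triple bonds is broken outright: each of these atom pairs stays bonded in the product. The nitrile sulfide `N#Cc1ccc([C:5]#[N+:3][S-:8])cc1` offers a chain of three atoms, C5, N3 and S8, drawn with a triple bond between C5 and N3, a formal positive charge on N3 and a formal negative charge on S8. C5 carries a benzene ring, and that ring holds a cyano group in the para position; the cyano group takes no part in the bond changes as drawn. The partner `C[C:1]#[C:7]Br` is an alkyne whose two carbon atoms bear different substituents: C1 carries a methyl group and C7 carries a bromine atom. Two pairings of the chain ends with the alkyne carbons can be written, and the reaction as drawn is the one that joins C5 to the methyl-bearing C1 and S8 to the bromine-bearing C7. The product `C[c:1]1[c:5](-c2ccc(C#N)cc2)[n:3][s:8][c:7]1Br` contains a new five-membered ring of C1, C5, N3, S8 and C7, and it carries no formal charges. In that ring C5 bears the cyanophenyl group, C1 the methyl group and C7 the bromine atom, with S8 as its ring neighbour. The geometries come from B3LYP-D3(BJ)/def2-SVP; the barriers, electronic energies in the gas phase, count from the separated molecules. From B3LYP/def2-SVP to B3LYP-D3(BJ)/def2-SVP this step's barrier goes from 20.3 kcal/mol to 11.1 kcal/mol: by -9.2 kcal/mol. That move has a median of -8.1 kcal/mol in its class (298 steps computed alike) and runs from -10.0 kcal/mol to -6.1 kcal/mol in eight of ten: this step lies inside that span. The barrier at B3LYP/def2-SVP with the class's median added came within 2.0 kcal/mol of the barrier at B3LYP-D3(BJ)/def2-SVP in eight of ten or more of these steps: allow for as much on a next step of the class. On this step itself 20.3 kcal/mol with the median added gives 12.2 kcal/mol, 1.1 kcal/mol from the 11.1 kcal/mol at B3LYP-D3(BJ)/def2-SVP: within that allowance.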